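`CN(C)[C:6](/[CH:4]=[CH:2]\[CH:8]=[CH2:5])=[CH2:3]`

A dimethylamino group sits on C6, and C6 is the direct neighbour of C3, one of the two chain ends that react, in the reaction as drawn: `CN(C)[C:6](/[CH:4]=[CH:2]\[CH:8]=[CH2:5])=[CH2:3]>>CN(C)[C:6]1=[CH:4][CH:2]=[CH:8][CH2:5][CH2:3]1`. As drawn, from left to right, this step is a 6 pi electrocyclic ring closure.

The reactant is an open chain of six carbons, running C3, C6, C4, C2, C8, C5, with three carbon-carbon double bonds: C3-C6, C4-C2 and C8-C5. C3 and C5 are the chain ends, each a plain methylene end with two hydrogens on it. C4, C2 and C8 carry one hydrogen each. C6 carries no hydrogen: besides C3 and C4, its third neighbour is the nitrogen of the dimethylamino group, and that nitrogen bears two methyl groups. This is the one substituent on the chain, and it stands on an inner carbon. C5 has no group on it, and neither has its neighbour C8. The middle double bond, C4-C2, is drawn cis, with C6 and C8 on the same side of it.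

C5-C3 forms and joins the two chain ends. It is the one new bond, and no bond breaks. C6-C3 drops to a single bond, C5-C8 drops to a single bond, and C2-C4 drops to a single bond. C8-C2 rises to a double bond, and C4-C6 rises to a double bond. The bonds to nitrogen and to hydrogen stay as drawn.

What is new in the product is a six-membered carbon ring, with C3 and C5 as two adjacent methylene carbons and the dimethylamino group on C6, now a carbon of the ring's diene.

Gas phase, electronic energies, barriers from the reactant at its lowest located minimum; the geometries come from B3LYP-D3(BJ)/def2-SVP. The barrier of this step: 25.3 kcal/mol at B3LYP-D3(BJ)/def2-SVP; 26.9 kcal/mol at B3LYP-D3(BJ)/def2-TZVP; the move, +1.6 kcal/mol. The class's own record, 171 steps computed alike: a median move of +0.6 kcal/mol, eight of ten from +0.1 kcal/mol to +1.0 kcal/mol: this step lies over the upper end of that span. The barrier at B3LYP-D3(BJ)/def2-SVP with the class's median added came within 0.5 kcal/mol of the barrier at B3LYP-D3(BJ)/def2-TZVP in eight of ten or more of these steps: allow for as much on a next step of the class. For this step the sum is 25.9 kcal/mol and the barrier at B3LYP-D3(BJ)/def2-TZVP 26.9 kcal/mol: 1.0 kcal/mol apart, outside the allowance.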